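`C[SiH:3](C)[CH2:9]/[CH:5]=[CH:2]/c1cccc([N+](=O)[O-])c1>>C[SiH:3](C)[C@H:2](c1cccc([N+](=O)[O-])c1)[CH:5]=[CH2:9]`

`C[SiH:3](C)[CH2:9]/[CH:5]=[CH:2]/c1ccc(C#N)cc1>>C[SiH:3](C)[C@H:2](c1ccc(C#N)cc1)[CH:5]=[CH2:9]`

As drawn, from left to right, either reaction is a 1,3-silyl shift of an allylsilane.

What stays the same in both reactions is the silicon end and the three-carbon chain. In the 3-nitrophenyl member and the 4-cyanophenyl member alike, the silicon atom Si3 carries two methyl groups and one hydrogen, and its fourth bond goes to the methylene carbon C9. C9 is joined to C5, C5 is joined by a double bond to C2, and C2 carries a hydrogen and an aryl group. The bond changes are common to the two reactions. The Si3-C2 bond forms and the Si3-C9 bond breaks. C5-C2 drops to a single bond, and C9-C5 rises to a double bond.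

The one group that differs is the aryl group on C2, an atom at which a new bond forms. In the 3-nitrophenyl member this group is a benzene ring with a nitro group meta to the ring carbon attached to C2; in the 4-cyanophenyl member it is a benzene ring with a cyano group para to that carbon. The nitro and cyano groups themselves stand further off, on ring carbons that are neither reacting atoms nor next to one.

Each product has Si3 bonded to C2, which then carries the aryl group, a hydrogen, Si3 and C5: four different substituents. C5 and C9 make up a terminal vinyl group, and the silicon retains its two methyl groups and its hydrogen.

The kind of energy and the level stay the same throughout: electronic energy, at B3LYP-D3(BJ)/def2-SVP; either member's barrier starts from the reactant at its lowest located minimum; the energies in both media rest on the geometries optimised in the gas phase; no lower barrier is named where the two lie within 1.0 kcal/mol.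

In the gas phase one finds a barrier of 46.9 kcal/mol for the 3-nitrophenyl member and of 46.2 kcal/mol for the 4-cyanophenyl member, a gap of 0.7 kcal/mol: too close to call.

In a conductor-like polarizable continuum model of toluene the barrier is 46.2 kcal/mol for the 3-nitrophenyl member and 45.1 kcal/mol for the 4-cyanophenyl member; between the two lies a gap of 1.1 kcal/mol, the 4-cyanophenyl member being the lower.

Set against the gas phase, the conductor-like model of toluene moves the 3-nitrophenyl member's barrier by -0.7 kcal/mol and the 4-cyanophenyl member's by -1.1 kcal/mol; the gap, the 4-cyanophenyl member's barrier less the 3-nitrophenyl member's, goes from -0.7 kcal/mol to -1.1 kcal/mol: a move of 0.4 kcal/mol.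

Taking the counted pairs of the class together, 245 pairs of 186 reactions, a barrier's move has a median size of 0.6 kcal/mol, a gap's move one of 0.2 kcal/mol, and eight of ten gaps move by no more than 0.5 kcal/mol; among the 158 pairs with a called gap in the gas phase the order is the same in the conductor-like model of toluene for 154, the other way round for none and too close to call for 4; this pair is among those counted.

When a further pair of the class is taken up, the estimate of the gap in the conductor-like model of toluene is the gap in the gas phase, to within 0.5 kcal/mol in eight cases of ten; a single barrier is another matter: its median move, 0.6 kcal/mol, is at least twice the gap's, 0.2 kcal/mol; these numbers are on the change of medium alone, not on how true the continuum model is.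

This pair's own move of the gap, 0.4 kcal/mol, lies within the 0.5 kcal/mol that covers eight cases of ten; the order of the two is too close to call in the gas phase and called in the conductor-like model of toluene, with the 4-cyanophenyl member the lower.

How often such an estimate holds was counted on some computed cases of the class; for further cases it may hold less often.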